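`O=[C:7]=[C:2](Cl)Cl.C[C:1]#[C:6]Br`

We have two bonds to make, C2-C1 and C7-C6, and none to break outright, in `O=[C:7]=[C:2](Cl)Cl.C[C:1]#[C:6]Br>>C[C:1]1=[C:6](Br)[C:7](=O)[C:2]1(Cl)Cl`. C2-C7 drops to a single bond, and C6-C1, a triple bond on the left, is drawn as a double bond on the right. C1 carries the methyl group, C6 the bromine, C2 the two chlorines, and C7 the oxygen. With both new bonds in place, C1, C6, C7 and C2 make up the four-membered ring of the product.

As drawn, from left to right, this step is a [2+2] cycloaddition of a ketene with an alkyne to a cyclobutenone.

We located the saddle point and the minima on both sides at B3LYP-D3(BJ)/def2-SVP in gas phase, and every other level here is a single point on those structures. That leaves us with three questions. What does each change of level do to the barrier? How high is the barrier at each level? And what is the reaction energy at each level?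

Unless something else is named, barriers are counted from the separated molecules and given in electronic energy, in the gas phase, at B3LYP-D3(BJ)/def2-SVP.

We begin with the dispersion term: at B3LYP-D3(BJ)/def2-SVP, in electronic energy, the D3(BJ) dispersion term lowers the barrier, counted from the separated molecules, by 7.5 kcal/mol. Next we keep the dispersion term and change the basis set: with B3LYP-D3(BJ)/def2-SVP as the reference, B3LYP-D3(BJ)/6-31G(d)//B3LYP-D3(BJ)/def2-SVP gives a barrier, counted from the separated molecules, that is 1.8 kcal/mol lower, in electronic energy in the gas phase. Staying on that basis set, we turn to B3LYP/6-31G(d): with B3LYP-D3(BJ)/def2-SVP as the reference, B3LYP/6-31G(d)//B3LYP-D3(BJ)/def2-SVP gives a barrier, counted from the separated molecules, that is 5.7 kcal/mol higher, in electronic energy in the gas phase. Then we change the functional on that same basis set: with B3LYP-D3(BJ)/def2-SVP as the reference, M06-2X/6-31G(d)//B3LYP-D3(BJ)/def2-SVP gives a barrier, counted from the separated molecules, that is 3.6 kcal/mol higher, in electronic energy in the gas phase. Last comes a change of both functional and basis set: with B3LYP-D3(BJ)/def2-SVP as the reference, ωB97X-D/def2-TZVP//B3LYP-D3(BJ)/def2-SVP gives a barrier, counted from the separated molecules, that is 7.1 kcal/mol higher, in electronic energy in the gas phase.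

Now we write the barriers themselves on the board, in the same order. Our reference is a 10.1 kcal/mol barrier at B3LYP-D3(BJ)/def2-SVP in the gas phase, in electronic energy, above the separated molecules. Next to it we put a 17.6 kcal/mol barrier at B3LYP/def2-SVP//B3LYP-D3(BJ)/def2-SVP in the gas phase, in electronic energy, above the separated molecules, and then an 8.3 kcal/mol barrier at B3LYP-D3(BJ)/6-31G(d)//B3LYP-D3(BJ)/def2-SVP in the gas phase, in electronic energy, above the separated molecules. The next two entries are a 15.8 kcal/mol barrier at B3LYP/6-31G(d)//B3LYP-D3(BJ)/def2-SVP in the gas phase, in electronic energy, above the separated molecules and a 13.7 kcal/mol barrier at M06-2X/6-31G(d)//B3LYP-D3(BJ)/def2-SVP in the gas phase, in electronic energy, above the separated molecules. The last of the six is a 17.2 kcal/mol barrier at ωB97X-D/def2-TZVP//B3LYP-D3(BJ)/def2-SVP in the gas phase, in electronic energy, above the separated molecules.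

That leaves the other end of the path, and we take the reaction energies in the same order of levels. We begin from a reaction energy of -65.2 kcal/mol at B3LYP-D3(BJ)/def2-SVP in the gas phase, in electronic energy, between the separate, relaxed molecules of the two sides. Next in line are a reaction energy of -58.0 kcal/mol at B3LYP/def2-SVP//B3LYP-D3(BJ)/def2-SVP in the gas phase, in electronic energy, between the separate, relaxed molecules of the two sides and a reaction energy of -68.3 kcal/mol at B3LYP-D3(BJ)/6-31G(d)//B3LYP-D3(BJ)/def2-SVP in the gas phase, in electronic energy, between the separate, relaxed molecules of the two sides. Beside them we write a reaction energy of -61.1 kcal/mol at B3LYP/6-31G(d)//B3LYP-D3(BJ)/def2-SVP in the gas phase, in electronic energy, between the separate, relaxed molecules of the two sides and a reaction energy of -66.4 kcal/mol at M06-2X/6-31G(d)//B3LYP-D3(BJ)/def2-SVP in the gas phase, in electronic energy, between the separate, relaxed molecules of the two sides. The board closes with a reaction energy of -62.3 kcal/mol at ωB97X-D/def2-TZVP//B3LYP-D3(BJ)/def2-SVP in the gas phase, in electronic energy, between the separate, relaxed molecules of the two sides.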